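`F[C:3][F:1].COC(=O)OC(C)(C)[C:9]#[CH:6]>>COC(=O)OC(C)(C)[C:9]1=[CH:6][C:3]1(F)[F:1]`

`[F:1][C:3][F:8].CC(C)(c1cccc(F)c1)[C:9]#[CH:6]>>CC(C)(c1cccc(F)c1)[C:9]1=[CH:6][C:3]1([F:1])[F:8]`

Taken from left to right as drawn, the one reaction is an addition of a singlet carbene to an alkyne (a cyclopropene forms) and so is the other.

One group separates the two structures: the methoxycarbonyloxy member carries a methoxycarbonyloxy group, joined through an oxygen atom, and the 3-fluorophenyl member carries a benzene ring with one fluorine on it, joined through a ring carbon. On the left-hand side of each reaction stand two separate molecules. One is the carbene, with C3 bonded to two fluorine atoms and to nothing else. The other is a terminal alkyne: C6 is the end carbon of the triple bond, and C9 is its inner carbon. On the right-hand side of each reaction stands one molecule, a cyclopropene whose ring is made up of C3, C6 and C9. The right-hand side has two bonds that the left-hand side has not: C3-C6 and C3-C9. No bond is gone entirely from the drawing; C6-C9, a triple bond on the left, is a double bond on the right. On both sides of each reaction, the changed group stands on none of C3, C6 and C9. It is attached to a carbon that also bears two methyl groups, and that carbon is attached to C9.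

Either member's reaction energy is a difference between the separate, relaxed molecules of the two sides: right-hand side less left-hand side; reaction energies are ranked with their signs, the more negative being the lower, and not ranked at 1.0 kcal/mol or less apart; structures are not part of the comparison: reactants and products are those of B3LYP-D3(BJ)/def2-SVP, and so are the harmonic frequencies; the reaction energies compared come from the single level B3LYP-D3(BJ)/def2-SVP, for the gas phase; in the free energies the temperature is 298.15 K and each molecule is an ideal gas at 1 atm; two molecules end as one in both reactions: translation and rotation are given up for vibration, a loss of entropy that the free energy counts and the electronic energy does not.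

In electronic energy the reaction energy of the methoxycarbonyloxy member is -59.1 kcal/mol and that of the 3-fluorophenyl member -57.8 kcal/mol: a difference of 1.3 kcal/mol, and the methoxycarbonyloxy member lies lower.

The reaction energies in free energy are -43.4 kcal/mol (the methoxycarbonyloxy member) and -42.0 kcal/mol (the 3-fluorophenyl member); the difference comes to 1.4 kcal/mol, and the lower value belongs to the methoxycarbonyloxy member.

Run the 3-fluorophenyl member's reaction forwards and the methoxycarbonyloxy member's backwards, on paper: the energy of that exchange is the 3-fluorophenyl member's reaction energy less the methoxycarbonyloxy member's.

From electronic energy to free energy, +15.7 kcal/mol is the shift of the methoxycarbonyloxy member's reaction energy and +15.8 kcal/mol that of the 3-fluorophenyl member's; the difference reads +1.3 kcal/mol in electronic energy and +1.4 kcal/mol in free energy and so changes by 0.1 kcal/mol.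

In this class, where 177 pairs of 135 reactions are counted, a pair's difference changes by a median of 0.5 kcal/mol, against 15.8 kcal/mol for a reaction energy alone, both as sizes; in eight pairs out of ten the change is 1.0 kcal/mol or less; a lower member is named in electronic energy in 79 pairs; in free energy that member stays lower in 53, gives way in none, and the call is too close in 26; this pair is part of that count.

If a further pair from the class is to be judged, estimate the difference in free energy by the one in electronic energy; eight times out of ten the two lie within 1.0 kcal/mol; in 53 of the 79 ranked pairs the lower member stays the same; single reaction energies are shifted at least twice as much, 15.8 kcal/mol against 0.5 kcal/mol in the median; the counts compare one setting with the other and give no verdict on the harmonic treatment.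

For this pair the rule is off by 0.1 kcal/mol, a miss within the 1.0 kcal/mol that covers eight pairs in ten; in electronic energy as in free energy, the lower reaction energy belongs to the methoxycarbonyloxy member.

How often such an estimate holds was counted on some computed cases of the class; for further cases it may hold less often.

With the geometries unchanged, a better level, ωB97M-V/def2-TZVP, gives electronic reaction energies of -52.0 kcal/mol for the methoxycarbonyloxy member and -51.0 kcal/mol for the 3-fluorophenyl member.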